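`C[C:6]1=[CH:8][CH2:1][C@H:5]1C`

The two methyl groups of the reactant sit on neighbouring ring carbons, C6 and C5, while C8 carries one hydrogen and C1 carries two. The reaction as drawn is `C[C:6]1=[CH:8][CH2:1][C@H:5]1C>>C/[C:6]([CH:8]=[CH2:1])=[CH:5]/C`. The reactant is a cyclobutene, a four-membered carbon ring with one double bond. Within that ring, C6 and C8 are the alkene carbons, and C1 and C5 are the saturated carbons, joined to each other by the ring bond that lies across from the double bond. C5 is also a stereocentre, bearing a methyl group, a hydrogen, C1 and C6. The product is an open chain, a conjugated diene. Reactant and product are isomers, so no atom enters or leaves, and a comparison of the two drawings gives the bond changes directly. C1-C5 breaks, and that opens the ring. C1-C8 rises to a double bond, and C1 becomes a terminal methylene. C6-C5 rises to a double bond, and this new alkene carries one methyl group at each end. C8-C6 drops to a single bond, and it links the vinyl group to that alkene. Each ring bond of the reactant is therefore involved. In the product, C5 is an alkene carbon. As drawn, the two methyl groups stand on opposite sides of the double bond between C6 and C5, which places the vinyl group and the methyl group of C5 on the same side. No structure was relaxed in a solvent: each number there rests on single points at the gas-phase geometries and is set against the gas phase; energies are electronic, at B3LYP-D3(BJ)/def2-SVP, the barrier counted from the minimum at the reactant end of the path; 0.5 kcal/mol or less counts as about the same. For this ring opening, the calculation finds a barrier of 40.6 kcal/mol in the gas phase. In the conductor-like model acetonitrile leaves the barrier unchanged to the tenth of a kcal/mol and toluene leaves it unchanged to the tenth of a kcal/mol: both count as about the same as in the gas phase. In SMD acetonitrile raises the barrier by 0.5 kcal/mol and toluene raises it by 0.6 kcal/mol: the first counts as about the same as in the gas phase. Between the conductor-like model and SMD the barrier differs most for toluene: by 0.6 kcal/mol, SMD's being the higher. The charges are IAO charges. The labelled atoms are the ring carbons of the reactant as drawn, with C1 the methylene carbon, C5 the saturated carbon bearing a methyl group, C6 the alkene carbon bearing a methyl group and C8 the alkene carbon bearing a hydrogen; at them C1-C5 breaks, C1-C8 rises to a double bond, C6-C5 rises to a double bond and C8-C6 drops to a single bond. The labelled atoms bear about as much charge, whatever its sign, at the transition state as at the reactant end of the path. Of every 100 steps computed alike whose labelled atoms bear about as much charge, signs aside, at the transition state, acetonitrile in the conductor-like model lowers the barrier in 51, leaves it about the same in 33 and raises it in 16: this step is one of the 33 with about the same barrier; in SMD acetonitrile leaves this step's barrier about the same.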